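The forecaster could see the two drawn molecules, the list of bonds that change, and the shape of the saddle point: six reacting atoms in a ring, exo, s-cis. It could not see any energy, any distance or any bond order. Of the two molecules, partner A is `[CH2:5]=[CH:4][C:6](=[CH2:9])C`, which bears C4, C5, C6 and C9, and partner B is `CC(=O)/[CH:7]=[CH:3]/Cl`, which bears C3 and C7.

What do the drawings themselves demand? C5-C3 forms and C9-C7 forms, and these two new bonds close a six-membered carbon ring. Within partner A, C5-C4 drops to a single bond, C6-C9 drops to a single bond, and C4-C6 rises to a double bond. Within partner B, C3-C7 drops to a single bond. The methyl group of partner A stands on C6, next to C9. The acetyl group of partner B stands on C7, and the chlorine stands on C3.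

Which of the two new bonds would be the tighter one at the saddle point? The forecaster reasoned that the acetyl group polarizes the double bond of partner B and leaves C3 as the electron-poor end. It thought that the chlorine on C3 tempers this only mildly. The forecaster judged C9 to be the richer end of partner A, and it reasoned that pairing C9 with the acetyl-bearing C7 is the less well matched way round. The unevenness of the two forming bonds should therefore be muted, and C5-C3 was still expected to be the shorter of the two.

How high should the climb be, and where on the path should its top lie? The forecaster argued that the mismatched pairing would set this path somewhat above the best one open to the same two molecules. It assumed that a cycloaddition with a single activating group would have a central transition state at this kind of functional.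

Now the geometry. The optimised saddle point has a C5-C3 distance of 2.10 Å at the transition state. On that bond, the forecast of 2.18 Å for C5-C3 was 0.08 Å too long, which counts as a hit. The other new bond is found with a C9-C7 distance of 2.42 Å. The forecast of 2.42 Å for C9-C7 was exactly right, which counts as a hit. The path closes with a C5-C3 distance of 1.53 Å at the product end of the path and a C9-C7 distance of 1.53 Å.

What does reaching this geometry cost? A word on conventions comes before any energy: the level is B3LYP-D3(BJ)/def2-TZVP//B3LYP-D3(BJ)/def2-SVP in the gas phase and the energies are given in enthalpy, unless something else is named; a barrier is counted from the separated molecules. The path computed for this step runs through the exo saddle point, though the endo one is lower in energy. The calculation splits the electronic climb into parts: the 18.8 kcal/mol of electronic energy to distort partner A, the 12.5 kcal/mol of electronic energy to distort partner B and the electronic interaction energy of -19.6 kcal/mol between them add up to the barrier of 11.7 kcal/mol in electronic energy above the separated molecules at B3LYP-D3(BJ)/def2-SVP in the gas phase. In enthalpy, the saddle point stands at a barrier of 16.3 kcal/mol in enthalpy above the separated molecules at B3LYP-D3(BJ)/def2-TZVP//B3LYP-D3(BJ)/def2-SVP in the gas phase. As to the height, the blind forecast of 19.5 kcal/mol for the barrier in enthalpy above the separated molecules at B3LYP-D3(BJ)/def2-TZVP//B3LYP-D3(BJ)/def2-SVP in the gas phase was 3.2 kcal/mol too high. Beyond the top, the ring is reached with a reaction energy of -36.5 kcal/mol in enthalpy between the separate, relaxed molecules of the two sides at B3LYP-D3(BJ)/def2-TZVP//B3LYP-D3(BJ)/def2-SVP in the gas phase.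

How far have the bonds come at the top? For this question, by bond order is meant the Wiberg bond order in the IAO basis, by charge the IAO charge, at B3LYP-D3(BJ)/def2-SVP. Of the new bonds taken singly, C5-C3 has covered 42% of the way to its product bond order at the transition state, and C9-C7 has covered 28% of the way to its product bond order. Across both, on average the two forming bonds stand at 35% of their change in bond order. The carbon skeleton of partner A shows a bond order of 1.47 for C5-C4, a bond order of 1.54 for C6-C9 and a bond order of 1.33 for C4-C6, and partner B shows a bond order of 1.42 for C3-C7. Concerning the place of the saddle point on the path, the blind forecast that the transition state would be central does not hold: this is an early transition state. On the same geometries the more reliable ωB97M-V/def2-TZVP gives this step a reaction energy of -45.1 kcal/mol in enthalpy. On the same geometries ωB97M-V/def2-TZVP puts this step's barrier 3.0 kcal/mol higher than B3LYP-D3(BJ)/def2-TZVP does.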